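Student: In `C[C:2](/[CH:1]=[N:5]/c1ccco1)=[N+:3]=[N-:7]>>C[c:2]1[cH:1][n:5](-c2ccco2)[n:7][n:3]1`, the bond N5-N7 has to be made, but which bonds have to be broken?

Tutor: Let us read both sides of the arrow.

As drawn, from left to right, this step is a ring closure of an alpha-diazoimine to a 1,2,3-triazole.

On the left of the arrow, C2 carries a methyl group, a single bond to C1 and a double bond to N3. N3 bears a formal positive charge and is doubly bonded to the terminal N7, which bears a formal negative charge. C1 carries one hydrogen and a double bond to N5, and N5 is bonded to the furan ring at the carbon next to the furan oxygen.

On the right stands a neutral ring of five atoms, three of them nitrogen and two of them carbon, with the furan ring on one nitrogen and the methyl group on one carbon. N5-N7 is the new bond, and it closes that ring, with N5 now bonded to three atoms. The answer to your question is that the drawing shows none broken. In the drawn product, C1-C2 rises to a double bond, and N5-C1 and C2-N3 each drop to a single bond.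

The energies are electronic, in the gas phase; reaction energies are differences between the minima at the two ends of the path; the geometries come from B3LYP-D3(BJ)/def2-SVP and stay the same at both levels.

The reaction energy of this step is -17.6 kcal/mol at M06-2X/def2-TZVP, -20.6 kcal/mol at ωB97M-V/def2-TZVP; the shift is -3.0 kcal/mol.

Among the 38 steps counted for this class, shifts run from -2.6 kcal/mol to -2.3 kcal/mol in eight cases of ten, with a median of -2.5 kcal/mol; this step, one of those counted, lies under that span.

For a further step of this class, take 2.5 kcal/mol off the value at M06-2X/def2-TZVP, and the result estimates its reaction energy at ωB97M-V/def2-TZVP; the margin is 0.2 kcal/mol, as far as that span reaches from the median; the margin tells how well the one level can stand in for the other in this class, not how accurate either is.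

On this step: -17.6 kcal/mol less 2.5 kcal/mol gives -20.1 kcal/mol, against -20.6 kcal/mol at ωB97M-V/def2-TZVP; the difference, 0.5 kcal/mol, is outside the margin.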